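`Br[C:3]([CH:9]=[CH2:1])=[CH2:5].C1CC1[CH:2]=[O:6]`

What does it do to the barrier when the group on the aldehyde carbon C2 is an ethyl group in place of a cyclopropyl ring?

Both reactions start from one diene, `C=CC(=C)Br`. Its partner is `O=CC1CC1` in the cyclopropyl member and `CCC=O` in the ethyl member. The labelled step of the cyclopropyl member reads `Br[C:3]([CH:9]=[CH2:1])=[CH2:5].C1CC1[CH:2]=[O:6]>>Br[C:3]1=[CH:9][CH2:1][O:6][C@@H:2](C2CC2)[CH2:5]1`, and the ethyl member maps onto it atom by atom. Two bonds form, C5-C2 and C1-O6, and the drawn products, `Br[C:3]1=[CH:9][CH2:1][O:6][C@@H:2](C2CC2)[CH2:5]1` and `CC[C@H:2]1[CH2:5][C:3](Br)=[CH:9][CH2:1][O:6]1`, each hold a six-membered ring with one oxygen in it. C3-C9 rises to a double bond, while C5-C3, C9-C1 and C2-O6 each drop to a single bond. The bromine stays on C3 throughout.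

Where does the change sit? The varied group stands on C2, an atom that gains a bond, and it is attached there through one carbon in both members. O6, the atom at the other new bond, is next to C2. C1 and C5 lie on the diene side, further off.

How high is the barrier in each member? Barriers are counted from the separated molecules; unless something else is named they are given in electronic energy, in the gas phase, at ωB97M-V/def2-TZVP//B3LYP-D3(BJ)/def2-SVP. For this pair, from the cyclopropyl member to the ethyl member the barrier in electronic energy above the separated molecules at ωB97M-V/def2-TZVP//B3LYP-D3(BJ)/def2-SVP in the gas phase goes down by 1.8 kcal/mol, from 27.2 kcal/mol to 25.4 kcal/mol.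

What do the two transition states look like? In each member the reacting atoms form a ring of six atoms, and the shape is endo. As for the position along the path, the transition state is central in both members.

By bond order is meant the Wiberg bond order in the IAO basis, at B3LYP-D3(BJ)/def2-SVP. The new bond at the changed atom is the one to ask about here: how long is C5-C2 in each member, and what share of its change in bond order has it made? The same two questions then go to C1-O6, at the oxygen next to the changed atom. In the calculation, the two members are about the same in the C5-C2 distance, the C1-O6 distance, the share of its change in bond order that C5-C2 has made and the share of its change in bond order that C1-O6 has made, all at the transition state.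

Where does the step end for each member? Computed from the separate molecules on both sides, the reaction energy in electronic energy between the separate, relaxed molecules of the two sides at ωB97M-V/def2-TZVP//B3LYP-D3(BJ)/def2-SVP in the gas phase for the ethyl member, -28.3 kcal/mol, is lower than that for the cyclopropyl member, -25.8 kcal/mol.

And how do the two members stand at the level of the optimised geometries? The barrier in electronic energy above the separated molecules at B3LYP-D3(BJ)/def2-SVP in the gas phase for the ethyl member, 20.0 kcal/mol, is lower than that for the cyclopropyl member, 22.3 kcal/mol.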